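The question is which bonds change at the labelled atoms of `COCC[C:2]1(F)[N:3]=[N:8]1>>COCC[C:2]F.[N:3]#[N:8]`, and where this step stands within its class. C2 carries a fluorine atom and a chain of two methylene groups ending in a methoxy group, and it belongs to a three-membered ring with N3 and N8, which bear no substituents. The step drawn here, read from left to right, is a loss of dinitrogen from a diazirine to a carbene. The reactant `COCC[C:2]1(F)[N:3]=[N:8]1` is that diazirine, with a nitrogen-nitrogen double bond, N3-N8, in its ring. The product side holds two separate molecules. One is dinitrogen, `[N:3]#[N:8]`, in which N3 and N8 are joined by a triple bond. The drawing shows no bond between atoms that are apart in the reactant. Two bonds break, C2-N3 and C2-N8, and the ring is gone. The other product is the carbene `COCC[C:2]F`, in which C2 has two bonded neighbours, the fluorine atom and the adjacent methylene carbon. Both levels are run on one set of geometries, from B3LYP-D3(BJ)/def2-SVP; all energies are electronic energies in the gas phase; a reaction energy is the difference between the separate, relaxed molecules of the two sides. This step's reaction energy reads 12.2 kcal/mol at B3LYP/def2-SVP and 14.7 kcal/mol at B3LYP-D3(BJ)/def2-SVP: a shift of +2.5 kcal/mol. Within the class, over 106 counted steps, shifts run from +2.5 kcal/mol to +4.5 kcal/mol in eight cases of ten, with a median of +3.3 kcal/mol; this step, one of those counted, lies at the lower end of that span. With a further step of this class in hand, the class's rule gives that step's reaction energy at B3LYP-D3(BJ)/def2-SVP as the one at B3LYP/def2-SVP plus 3.3 kcal/mol; 1.2 kcal/mol is the margin, as far as that span reaches from the median; that margin is on the change of level alone. Worked on this step, 12.2 kcal/mol plus 3.3 kcal/mol makes 15.5 kcal/mol; the value computed at B3LYP-D3(BJ)/def2-SVP is 14.7 kcal/mol; the two values lie 0.8 kcal/mol apart, inside the margin; without the median shift the two values lie 2.5 kcal/mol apart. On the same geometries the more reliable ωB97M-V/def2-TZVP gives this step a reaction energy of +8.3 kcal/mol.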